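In the sulfilimine `C[S@@:8]([CH2:2][CH3:7])=[N:1]S(=O)(=O)c1ccoc1`, S8 carries a methyl group, an ethyl group and the nitrogen N1, to which it is drawn with a double bond. The ethyl group is bound to S8 through its methylene carbon C2, and its end carbon C7 is a methyl carbon with three hydrogens, one of them named H7. N1 bears a sulfonyl group. The sulfur of that group carries a furan ring of five atoms, one of them oxygen. S8 is drawn with a defined configuration. The whole reaction with its labels is `C[S@@:8]([CH2:2][CH3:7])=[N:1]S(=O)(=O)c1ccoc1>>[CH2:7]=[CH2:2].C[S:8][NH:1]S(=O)(=O)c1ccoc1`. As drawn, from left to right, this step is a syn elimination of a sulfilimine over five centres, the nitrogen taking the beta hydrogen, giving an alkene and a sulfenamide. The product side holds two molecules. One is ethene `[CH2:7]=[CH2:2]`, built from C7 and C2 with two hydrogens on each. The other is the sulfenamide `C[S:8][NH:1]S(=O)(=O)c1ccoc1`, in which S8 is two-coordinate and N1 carries the former H7 as its hydrogen. H7-N1 is the new bond. H7-C7 breaks, and C2-S8 breaks. C7-C2 rises to a double bond. The sulfur-nitrogen bond is drawn single in the sulfenamide, and S8 bears no configuration mark there. The energies are electronic, in the gas phase; the geometries come from B3LYP-D3(BJ)/def2-SVP and stay the same at both levels; a reaction energy is the difference between the separate, relaxed molecules of the two sides. At B3LYP/def2-SVP this step's reaction energy is -5.9 kcal/mol; at B3LYP-D3(BJ)/def2-SVP it is -0.1 kcal/mol, a shift of +5.8 kcal/mol. Among the 39 steps counted for this class, the shift has its median at +6.6 kcal/mol; +5.8 kcal/mol to +9.8 kcal/mol holds eight of ten; among those counted, this step lies at the lower end of that span. For a further step in this class, the reaction energy at B3LYP-D3(BJ)/def2-SVP is estimated as the one at B3LYP/def2-SVP plus 6.6 kcal/mol, allowing 3.2 kcal/mol, as far as that span reaches from the median; what the margin covers is the shift's spread among the counted steps, not the error of either level. On this step: -5.9 kcal/mol plus 6.6 kcal/mol gives 0.7 kcal/mol; the calculation at B3LYP-D3(BJ)/def2-SVP has -0.1 kcal/mol, 0.8 kcal/mol away, inside the margin. B3LYP-D3(BJ)/def2-SVP puts this step's reaction energy too low: on the same geometries ωB97M-V/def2-TZVP gives +5.8 kcal/mol. In electronic energy the step is therefore uphill, not downhill.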